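What changes between the two sides of this step, and what margin do I keep on a further step of its class?

In `C/[N:9]=[CH:3]/[N-:1][N+:6]#[C:2]c1cccc(F)c1>>C[n:9]1[cH:3][n:1][n:6][c:2]1-c1cccc(F)c1`, a methyl group sits on N9, and a phenyl ring with a fluorine meta to its point of attachment sits on C2. The step drawn here, read from left to right, is a ring closure of an N-imidoyl nitrile imine to a 4H-1,2,4-triazole.

C3 lies between N9 and N1 and carries one hydrogen. The reactant on the left is an open chain: N9 is double-bonded to C3, C3 is single-bonded to N1, N1 is bonded to N6, and N6 is triple-bonded to C2. This molecule is neutral overall, with a formal negative charge on N1 and a formal positive charge on N6. The product on the right has no formal charges and contains a five-membered ring of three nitrogens and two carbons. The new bond is C2-N9, and it closes that ring. The drawing shows no bond gone. C2-N6 goes from a triple bond to a double bond. C3-N9 drops to a single bond, and N1-C3 rises to a double bond. In the product, N9 has three single bonds, to the methyl carbon, to C3 and to C2.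

A reaction energy is the difference between the reactant and the product, each at its lowest located minimum; both levels are run on one set of geometries, from B3LYP-D3(BJ)/def2-SVP; the energies are electronic, in the gas phase. This step's reaction energy is -52.5 kcal/mol at B3LYP-D3(BJ)/def2-SVP and -50.7 kcal/mol at B3LYP-D3(BJ)/def2-TZVP: a shift of +1.8 kcal/mol. Over 65 counted steps of this class, shifts run from +1.0 kcal/mol to +2.2 kcal/mol in eight cases of ten, with a median of +1.7 kcal/mol; this step is among those counted and lies inside that span. For a further step in this class, the class's rule gives that step's reaction energy at B3LYP-D3(BJ)/def2-TZVP as the one at B3LYP-D3(BJ)/def2-SVP plus 1.7 kcal/mol, allowing 0.7 kcal/mol, as far as that span reaches from the median; what the margin covers is the shift's spread among the counted steps, not the error of either level. For this step the rule yields -52.5 kcal/mol plus 1.7 kcal/mol, that is -50.8 kcal/mol; at B3LYP-D3(BJ)/def2-TZVP the calculation gives -50.7 kcal/mol, a gap of 0.1 kcal/mol, inside the margin; without the median shift the two values lie 1.8 kcal/mol apart. B3LYP-D3(BJ)/def2-TZVP puts this step's reaction energy too high: on the same geometries ωB97M-V/def2-TZVP gives -61.1 kcal/mol.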